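The forecaster thought first of the methoxy group on one end of the diene. It reasoned that this group would push electron density toward the far terminus of the diene. It reasoned likewise that the aldehyde would concentrate the empty orbital of the alkene on its unsubstituted methylene end. The forecaster concluded that these two carbons should pair well, so their bond should be the advanced one at the saddle point. The other new bond would join two carbons that each carry substituents, and the forecaster expected weaker overlap to leave it long. As for the height, the forecaster argued that the pairing of the two molecules should bring the barrier down against an unactivated case, and it thought that the exo arrangement would cost something back. The forecaster inferred that a transition state with one bond only starting should lie early on the path.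

Now I go through it myself, one thing at a time. I start with names: partner A is `CO[C:4]1=[CH:8][CH:6]=[CH:1]C1`, which bears C1, C4, C6 and C8, and partner B is `[CH2:5]=[C:3](Br)C=O`, which bears C3 and C5. I read the drawing. The whole change is `CO[C:4]1=[CH:8][CH:6]=[CH:1]C1.O=C[C:3](Br)=[CH2:5]>>CO[C@:4]12C[C@H:1]([CH:6]=[CH:8]1)[CH2:5][C@@:3]2(Br)C=O`. C1-C5 forms. C4-C3 forms. C4 bears the methoxy group. C3 bears the bromine and the aldehyde. C5 is a methylene end. C8-C6 rises to a double bond. C4-C8 drops to a single bond, and C6-C1 drops to a single bond. C3-C5 drops to a single bond too. The reacting atoms form a ring of six atoms at the saddle point, and the arrangement is exo, with the aldehyde carbonyl s-cis to the reacting double bond beside it. That is all the drawing tells me. I commit to it and move on.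

What are the distances? I take the methylene end. The optimised saddle point has C1-C5 at 2.02 Å at the transition state. On that distance, the forecast of 2.05 Å for C1-C5 is 0.03 Å longer than the calculated value and counts as a hit. Good, next bond. The same structure shows C4-C3 at 2.87 Å. For this one, the forecast of 2.70 Å for C4-C3 is 0.17 Å shorter than the calculated value. The vibration along the path is a single imaginary frequency of 445i cm-1, and within it C1-C5 makes up 95% of the stretching of the two forming bonds in the imaginary mode.

How high is the climb? I need a convention before any energy: unless something else is named, an energy here is an electronic energy at ωB97M-V/def2-TZVP on geometries from B3LYP-D3(BJ)/def2-SVP in the gas phase, and a barrier is counted from the separated molecules. I want the spread of methods in view. I note that on the geometries optimised at B3LYP-D3(BJ)/def2-SVP, the saddle point's and those of the minima on both sides, the barrier in electronic energy above the separated molecules in the gas phase comes to -0.1 kcal/mol at B3LYP-D3(BJ)/def2-SVP, 4.0 kcal/mol at B3LYP-D3(BJ)/def2-TZVP, 3.5 kcal/mol at M06-2X/6-31G(d), 8.0 kcal/mol at ωB97X-D/def2-TZVP and 7.8 kcal/mol at ωB97M-V/def2-TZVP. I also look at the product side, where the calculation finds a reaction energy in electronic energy between the separate, relaxed molecules of the two sides at ωB97M-V/def2-TZVP//B3LYP-D3(BJ)/def2-SVP in the gas phase that comes to -28.9 kcal/mol. Then the one value to be judged, which is a barrier in electronic energy above the separated molecules at ωB97M-V/def2-TZVP//B3LYP-D3(BJ)/def2-SVP in the gas phase that comes to 7.8 kcal/mol. Set against it, the blind forecast of 11.0 kcal/mol for the barrier in electronic energy above the separated molecules at ωB97M-V/def2-TZVP//B3LYP-D3(BJ)/def2-SVP in the gas phase lies 3.2 kcal/mol over the calculated value.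

How far along are the bonds? One more convention: the bond orders are of Wiberg's kind, in the IAO basis and the charges are IAO charges, at B3LYP-D3(BJ)/def2-SVP. Bond by bond, C1-C5 has covered 48% of the way to its product bond order at the transition state, and C4-C3 has covered 10% of the way to its product bond order. I note also that on average the two forming bonds stand at 29% of their change in bond order. The course of the path is settled as well: the path runs in two stages through a single transition state, with no minimum between them. Where the saddle point lies is my final question, and the blind forecast that the transition state would be early holds: the transition state is early.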